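`FC(F)(F)[C:6]1=[CH:9][CH2:1]C[CH2:4]1>>FC(F)(F)[C:6]1=[CH:4]C[CH:1]=[CH:9]1.[H][H]`

`CN(C)C(=O)[C:6]1=[CH:9][CH2:1]C[CH2:4]1>>CN(C)C(=O)[C:6]1=[CH:4]C[CH:1]=[CH:9]1.[H][H]`

Each of the two reactions drawn here, read from left to right, is a loss of dihydrogen from a five-membered ring (a 1,4-elimination across the ring).

Same in the trifluoromethyl member and the dimethylcarbamoyl member: the reactant is a five-membered carbon ring with one double bond, C9-C6. Going round the ring: C6, C9, C1, an unlabelled methylene carbon, C4, and back to C6. C1 carries H1 and C4 carries H4. As drawn, H1-C1 breaks, C4-H4 breaks, and H1-H4 forms. Inside the ring, C9-C6 drops to a single bond, C1-C9 rises to a double bond, and C6-C4 rises to a double bond. The unlabelled methylene carbon keeps both its hydrogens.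

The one change is the group on C6. In the trifluoromethyl member, C6 carries a carbon with three fluorines. In the dimethylcarbamoyl member, C6 carries a carbonyl carbon bonded to a nitrogen with two methyl groups. C6 has no hydrogen to give up, and its group stays on it throughout. C6 is a ring atom right next to C4, and C9 stands between C6 and C1.

The products of each member are dihydrogen and a cyclopentadiene ring with the group still on C6.

The two barriers have the same kind of zero: the reactant at its lowest located minimum; which barrier is the lower is said only for gaps over 1.0 kcal/mol; each structure is optimised at B3LYP-D3(BJ)/def2-SVP, and the harmonic frequencies are computed on it at the same level; the numbers compared are barriers at B3LYP-D3(BJ)/def2-SVP in the gas phase; 298.15 K and 1 atm, ideal gas, are the conditions of the free energies.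

The trifluoromethyl member comes to a barrier of 62.2 kcal/mol in electronic energy, the dimethylcarbamoyl member to one of 60.7 kcal/mol: the dimethylcarbamoyl member has the lower barrier, by 1.5 kcal/mol.

In free energy one finds a barrier of 56.9 kcal/mol for the trifluoromethyl member and of 56.2 kcal/mol for the dimethylcarbamoyl member: 0.7 kcal/mol apart, and so too close to call.

With the change of the kind of energy the trifluoromethyl member's barrier moves by -5.3 kcal/mol and the dimethylcarbamoyl member's by -4.5 kcal/mol; the gap between the two, counted as the dimethylcarbamoyl member's barrier less the trifluoromethyl member's, changes from -1.5 kcal/mol to -0.7 kcal/mol, by 0.8 kcal/mol.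

Among 213 counted pairs that 178 reactions of the class form, the sizes of the moves have these medians: 4.1 kcal/mol for a barrier, 0.3 kcal/mol for a gap; for eight of ten gaps the move is 0.6 kcal/mol or less; among the 60 pairs with a called gap in electronic energy the order is the same in free energy for 41, the other way round for none and too close to call for 19; this pair is one of those counted.

With a further pair of the class in view, the gap in electronic energy carries over to free energy as it is, within 0.6 kcal/mol in eight cases of ten; a barrier by itself moves by 4.1 kcal/mol in the median, at least twice as far as a gap (0.3 kcal/mol); these numbers leave aside how near the harmonic treatment comes to the truth.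

For this pair the gap's move is 0.8 kcal/mol: beyond the 0.6 kcal/mol that covers eight cases of ten; and the order that is called in electronic energy cannot be called in free energy.

How often such an estimate holds was counted on some computed cases of the class; for further cases it may hold less often.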